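`CN(C)C(=O)[CH:1]=[N+:6]=[N-:2].FC(F)(F)C[C:9]#[CH:5]`

I look at what is drawn. C1 carries one hydrogen and the dimethylamide group, and it is bonded to N6, which is bonded to the end nitrogen N2. On the other molecule C5 is the terminal alkyne carbon with its hydrogen. C9 carries a methylene group that ends in a trifluoromethyl group. I write the step down: `CN(C)C(=O)[CH:1]=[N+:6]=[N-:2].FC(F)(F)C[C:9]#[CH:5]>>CN(C)C(=O)[C@H:1]1[N:6]=[N:2][CH:5]=[C:9]1CC(F)(F)F`.

As drawn, from left to right, this step is a 1,3-dipolar cycloaddition of a diazo compound to an alkyne.

I count the changes. Two bonds form, C1-C9 and N2-C5. C1-N6 drops to a single bond, and C5-C9 drops from a triple to a double bond. The product ring has five atoms, and C1 keeps its hydrogen and its amide.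

Now the forecaster's reasoning. The forecaster reasoned that the dimethylamide group would draw electron density from the dipole and make it less reactive. The forecaster judged the trifluoroethyl group only mildly withdrawing. It thought the alkyne would be close to an unactivated terminal one. The forecaster expected a barrier somewhat above that of electron-poor alkynes. It reasoned that two strong new sigma bonds in a five-membered ring should make the step strongly downhill. It expected a stabilised diazo reactant and the lost conjugation with the amide to temper that.

I need a number now. Energies are given in electronic energy at ωB97M-V/def2-TZVP//B3LYP-D3(BJ)/def2-SVP in the gas phase and a barrier is counted from the separated molecules, unless something else is named. The climb to the saddle point comes out as a barrier of 19.1 kcal/mol in electronic energy above the separated molecules at ωB97M-V/def2-TZVP//B3LYP-D3(BJ)/def2-SVP in the gas phase. The blind forecast of 19.5 kcal/mol for the barrier in electronic energy above the separated molecules at ωB97M-V/def2-TZVP//B3LYP-D3(BJ)/def2-SVP in the gas phase turned out 0.4 kcal/mol too high, which counts as a hit.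

The transition state has the s-trans shape: the carbonyl oxygen lies on the side of its bond to C1 away from the double bond C1-N6.

I go on, one kind of energy at a time. Zero-point energy comes next, and I get a barrier of 20.5 kcal/mol in electronic energy with zero-point energy above the separated molecules at ωB97M-V/def2-TZVP//B3LYP-D3(BJ)/def2-SVP in the gas phase. Enthalpy is the next kind, with a barrier of 19.9 kcal/mol in enthalpy above the separated molecules at ωB97M-V/def2-TZVP//B3LYP-D3(BJ)/def2-SVP in the gas phase. Free energy brings a barrier of 33.9 kcal/mol in free energy (harmonic, 1 atm) above the separated molecules at ωB97M-V/def2-TZVP//B3LYP-D3(BJ)/def2-SVP in the gas phase. Now the low modes: the treatment after Grimme brings a barrier of 34.9 kcal/mol in free energy (low modes after Grimme, 1 atm) above the separated molecules at ωB97M-V/def2-TZVP//B3LYP-D3(BJ)/def2-SVP in the gas phase.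

One more choice remains. A standard state fixes the reference at which a free energy is counted, and for dissolved species that reference is a molar concentration, whereas a gas is referred to a fixed pressure. On the molar reference I have a barrier of 32.0 kcal/mol in free energy (harmonic, 1 M) above the separated molecules at ωB97M-V/def2-TZVP//B3LYP-D3(BJ)/def2-SVP in the gas phase. With the Grimme treatment I have a barrier of 33.0 kcal/mol in free energy (low modes after Grimme, 1 M) above the separated molecules at ωB97M-V/def2-TZVP//B3LYP-D3(BJ)/def2-SVP in the gas phase.

Now I follow the step to its end. The path has a -46.4 kcal/mol reaction energy in electronic energy between the minima at the two ends of the path at ωB97M-V/def2-TZVP//B3LYP-D3(BJ)/def2-SVP in the gas phase. It also has a -43.3 kcal/mol reaction energy in electronic energy between the minima at the two ends of the path at B3LYP-D3(BJ)/def2-SVP in the gas phase. The two sides show a -53.5 kcal/mol reaction energy in electronic energy between the separate, relaxed molecules of the two sides at ωB97M-V/def2-TZVP//B3LYP-D3(BJ)/def2-SVP in the gas phase. The blind forecast of -36.0 kcal/mol for the reaction energy in electronic energy between the separate, relaxed molecules of the two sides at ωB97M-V/def2-TZVP//B3LYP-D3(BJ)/def2-SVP in the gas phase turned out 17.5 kcal/mol too high.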